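Take the reaction as drawn, and keep your eye on the groups that sit on the reacting atoms: `[H]/N=[C:1](\N)[CH:3](/[C:4](C)=[N:2]/[H])[NH2:9]>>[H]/N=[C:1](\N)[C:4](C)([NH2:2])/[CH:3]=[N:9]/[H]`. A class here gathers steps in which the same bonds change; in this step a carbon-carbon bond forms, a hydrogen-nitrogen bond forms, a carbon-carbon bond breaks, a hydrogen-nitrogen bond breaks, a carbon-nitrogen single bond becomes a double bond and a carbon-nitrogen double bond becomes a single bond; its fellow members are steps that start from one molecule, from two public data sets, recomputed here. Of a structure only the changing bonds, and which of them have an atom in common, decide on membership; 10 non-hydrogen atoms is the largest member's size. What do you find at the centre of the reactant? C3 is a saturated carbon with one hydrogen and three further neighbours: the amino nitrogen N9, the amidine carbon C1 and the imine carbon C4. C1 carries an imine nitrogen and an amino nitrogen of its own. C4 bears a methyl group and is double-bonded to N2. What about formal charges? There are none as drawn. How do the two reacting nitrogens differ? N9 has two hydrogens, and N2 has one. Which hydrogen changes partner? It is H9, one of the pair on N9. Now you can write down the changes. C3-C1 breaks and C4-C1 forms. N9-H9 breaks and N2-H9 forms. C3-N9 rises to a double bond, and C4-N2 drops to a single bond. At the saddle point the reacting atoms form a ring of six atoms. And what is new in the product? C4 is now a saturated carbon with four non-hydrogen neighbours: the methyl carbon, C1, C3 and the amino nitrogen N2. C3 is now an imine carbon, and its nitrogen N9 bears one hydrogen. One level throughout, B3LYP-D3(BJ)/def2-SVP, gas phase, geometries and harmonic frequencies included; in this class one molecule passes through the saddle point; each barrier is taken from the minimum at the reactant end of the path. A barrier with zero-point energy is the electronic barrier plus the change in the energy that vibrations retain at absolute zero. For this step the calculation gives 53.6 kcal/mol in electronic energy and 50.4 kcal/mol with zero-point energy: its correction is -3.2 kcal/mol. 39 of this class's steps give a median correction of -3.5 kcal/mol; their middle four fifths span -4.8 kcal/mol to -2.6 kcal/mol; the step told here lies inside that range. To estimate a further step of this class, take 3.5 kcal/mol off its electronic barrier and expect to be within 1.3 kcal/mol, as for at least four in five counted steps. Here: 50.1 kcal/mol with the median correction, 50.4 kcal/mol by the calculation: 0.3 kcal/mol apart, inside the margin.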